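What can be read off the drawings before any energy is known? The dipole `[CH2:4]=[N+:6]=[N-:1]` ends in a methylene carbon, C4, and a terminal nitrogen, N1, with N6 between them. The alkene `[CH2:7]=[C:9](C)C(C)C` has a bare methylene end, C7, and a carbon C9 that carries a methyl group and an isopropyl group. In the product `CC(C)[C:9]1(C)[CH2:4][N:6]=[N:1][CH2:7]1` C4-C9 forms and N1-C7 forms, and C9-C7 and C4-N6 each drop to a single bond. The reacting atoms form a ring of five atoms at the transition state.

How high should the climb be? The forecaster reasoned from the unsubstituted parent cycloaddition. It thought that the two alkyl groups on C9 would push the barrier up by leaving scant room around the new bond and, mistakenly, by a loss of alkene polarisation (they in fact polarise a double bond that is unpolarised in the parent). It expected the raised orbital energy of the alkene to give part of that back, which is probably mistaken, since this dipole reacts mainly through its own HOMO and prefers electron-poor alkenes. For the reaction energy, the forecaster argued that trading two pi bonds for two sigma bonds should release a great deal of energy. It expected the quaternary carbon of the product to trim that release slightly.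

A number needs its convention before it means anything: what follows is electronic energy at ωB97M-V/def2-TZVP on geometries from B3LYP-D3(BJ)/def2-SVP in the gas phase wherever nothing else is named, with each barrier counted from the separated molecules. For this saddle point the calculation finds a barrier in electronic energy above the separated molecules at ωB97M-V/def2-TZVP//B3LYP-D3(BJ)/def2-SVP in the gas phase that comes to 19.4 kcal/mol. The blind forecast of 18.0 kcal/mol for the barrier in electronic energy above the separated molecules at ωB97M-V/def2-TZVP//B3LYP-D3(BJ)/def2-SVP in the gas phase came out 1.4 kcal/mol too low, which counts as a hit. Across the whole step there is a -37.2 kcal/mol reaction energy in electronic energy between the separate, relaxed molecules of the two sides at ωB97M-V/def2-TZVP//B3LYP-D3(BJ)/def2-SVP in the gas phase. On that quantity, the blind forecast of -38.0 kcal/mol for the reaction energy in electronic energy between the separate, relaxed molecules of the two sides at ωB97M-V/def2-TZVP//B3LYP-D3(BJ)/def2-SVP in the gas phase came out 0.8 kcal/mol too low, which counts as a hit.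

From where else can the same saddle point be counted? The two partners form a complex, and from it one obtains a barrier in electronic energy above the complex of the two partners at ωB97M-V/def2-TZVP//B3LYP-D3(BJ)/def2-SVP in the gas phase that comes to 22.6 kcal/mol. At the geometry's own level, counted from the complex of the two partners the barrier in electronic energy at B3LYP-D3(BJ)/def2-SVP in the gas phase is 4.3 kcal/mol higher than counted from the separated molecules. The depth of the complex is no sharp number here: in a double-zeta basis close partners borrow each other's basis functions, and that lowers both the complex and the transition state by a few kcal/mol against the separated molecules.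

What do other levels say on the same geometries? Side by side, on the geometries optimised at B3LYP-D3(BJ)/def2-SVP, the saddle point's and those of the minima on both sides, the barrier in electronic energy above the separated molecules in the gas phase comes to 15.9 kcal/mol at B3LYP-D3(BJ)/def2-SVP, 17.1 kcal/mol at PBE0-D3(BJ)/def2-TZVP, 19.2 kcal/mol at ωB97X-D/6-311+G(d,p) and 19.4 kcal/mol at ωB97M-V/def2-TZVP. As for one shift, in electronic energy in the gas phase, the change from B3LYP-D3(BJ)/def2-SVP to PBE0-D3(BJ)/def2-TZVP//B3LYP-D3(BJ)/def2-SVP raises the barrier, counted from the separated molecules, by 1.2 kcal/mol. For the other, in electronic energy in the gas phase, the change from B3LYP-D3(BJ)/def2-SVP to ωB97X-D/6-311+G(d,p)//B3LYP-D3(BJ)/def2-SVP raises the barrier, counted from the separated molecules, by 3.4 kcal/mol.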